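Student: How high is the barrier of this step, and how much does that number depend on the level of theory?

Tutor: Let us begin with the bonds, reading them off the step as drawn, `CS[C@@]1(C)C[C@@H:3]2[N:9]=[N:4][C@@:6]1(C)[N:2]=[N:5]2>>CS[C@@]1(C)C[CH:3]=[N:9][N:4]=[C:6]1C.[N:5]#[N:2]`. Two bonds have to break: C6-N2 and N5-C3. No bond forms between atoms that were apart. The remaining changes are changes of bond order between atoms that stay joined. C6-N4 rises to a double bond. C3-N9 rises to a double bond. N9-N4 drops to a single bond. N2-N5 rises to a triple bond, and those two nitrogens leave as dinitrogen. The reactant has C3 and C6 as its bridgeheads, joined by three bridges: one through N9 and N4, one through N2 and N5, and one through two carbons. The carbon with the methylthio and methyl groups and the methylene beside it keep all their bonds. The remaining organic molecule has a six-membered ring.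

As drawn, from left to right, this step is a retro-Diels-Alder loss of dinitrogen from the bicyclic adduct of an azine and an alkene.

Now to your question. The saddle point and the minima on both sides were optimised at B3LYP-D3(BJ)/def2-SVP, and each other level is a single point on those geometries. What does each of the other levels do to the barrier? Which way does each shift go, and how large is it? We take them one at a time: the dispersion term, then the other basis set, then the other functional.

The level is B3LYP-D3(BJ)/def2-SVP in the gas phase and the energies are given in electronic energy, unless something else is named; a barrier is counted from the reactant at its lowest located minimum.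

Start with the dispersion term: at B3LYP-D3(BJ)/def2-SVP, in electronic energy, the D3(BJ) dispersion term moves the barrier, counted from the reactant at its lowest located minimum, by 0.3 kcal/mol, which counts as about the same. Next comes the basis set: going from B3LYP-D3(BJ)/def2-SVP to B3LYP-D3(BJ)/def2-TZVP//B3LYP-D3(BJ)/def2-SVP, in electronic energy in the gas phase, lowers the barrier, counted from the reactant at its lowest located minimum, by 1.3 kcal/mol. The remaining shift belongs to the other functional: going from B3LYP-D3(BJ)/def2-SVP to PBE0-D3(BJ)/def2-SVP//B3LYP-D3(BJ)/def2-SVP, in electronic energy in the gas phase, raises the barrier, counted from the reactant at its lowest located minimum, by 3.3 kcal/mol.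

Now the barriers themselves, level by level, beginning from the level of the geometries. The calculation gives a barrier of 9.1 kcal/mol in electronic energy above the reactant at its lowest located minimum at B3LYP-D3(BJ)/def2-SVP in the gas phase. On those geometries, with the dispersion term removed, the step has a barrier of 8.8 kcal/mol in electronic energy above the reactant at its lowest located minimum at B3LYP/def2-SVP//B3LYP-D3(BJ)/def2-SVP in the gas phase. On the same geometries, the other basis set brings a barrier of 7.7 kcal/mol in electronic energy above the reactant at its lowest located minimum at B3LYP-D3(BJ)/def2-TZVP//B3LYP-D3(BJ)/def2-SVP in the gas phase. Again on those geometries, the other functional brings a barrier of 12.4 kcal/mol in electronic energy above the reactant at its lowest located minimum at PBE0-D3(BJ)/def2-SVP//B3LYP-D3(BJ)/def2-SVP in the gas phase.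

You can ask the same of the two ends of the step, the reactant on one side and the organic product with dinitrogen on the other. Now the reaction energies, in the same order of levels.

The level of the geometries yields a reaction energy of -34.5 kcal/mol in electronic energy between the separate, relaxed molecules of the two sides at B3LYP-D3(BJ)/def2-SVP in the gas phase. On those geometries, with the dispersion term removed, the step has a reaction energy of -39.9 kcal/mol in electronic energy between the separate, relaxed molecules of the two sides at B3LYP/def2-SVP//B3LYP-D3(BJ)/def2-SVP in the gas phase. On the same geometries, the other basis set brings a reaction energy of -39.8 kcal/mol in electronic energy between the separate, relaxed molecules of the two sides at B3LYP-D3(BJ)/def2-TZVP//B3LYP-D3(BJ)/def2-SVP in the gas phase. Again on those geometries, the other functional brings a reaction energy of -26.5 kcal/mol in electronic energy between the separate, relaxed molecules of the two sides at PBE0-D3(BJ)/def2-SVP//B3LYP-D3(BJ)/def2-SVP in the gas phase.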